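Look at the board with me: `CN(C)C(=O)[C:3]1=[CH:6][C@@H:1](C)[C:5](=[O:7])[CH2:4]1>>CN(C)C(=O)[C:3](/[CH:6]=[CH:1]/C)=[CH2:4].[C-:5]#[O+:7]`. Which groups sit on the atoms that react? C5 is a ketone carbon, double-bonded to O7 and flanked by C1 and C4. C1 bears a methyl group and one hydrogen; C4 is a methylene carbon. Next to them stand C6, which bears one hydrogen, and C3, which bears the dimethylamide group. As drawn, from left to right, this step is a cheletropic loss of carbon monoxide from a cyclic ketone to a diene. What is the reactant, then? You have a five-membered ring of C1, C5, C4, C3 and C6, with its one carbon-carbon double bond at C3-C6. Which bonds change? Two bonds break, C1-C5 and C4-C5, and C5 departs with O7 as carbon monoxide, its C5-O7 bond drawn triple. What is new in the open chain? C1-C6 rises to a double bond, C3-C4 rises to a double bond, and C3-C6 drops to a single bond. C1 now carries its methyl group trans to C3 across the new double bond, and C4 is a methylene end. On geometries from B3LYP-D3(BJ)/def2-SVP throughout: electronic energies in the gas phase, with barriers from the reactant at its lowest located minimum. The barrier of this step: 50.9 kcal/mol at B3LYP/def2-SVP; 50.2 kcal/mol at B3LYP-D3(BJ)/def2-SVP; the move, -0.7 kcal/mol. In its class, 386 steps computed alike, the same change comes to -1.1 kcal/mol in the median and to between -1.8 kcal/mol and -0.6 kcal/mol in eight of ten: this step lies inside that span. Take the barrier at B3LYP/def2-SVP of a next step computed alike and add the median of its class; the barrier at B3LYP-D3(BJ)/def2-SVP should lie within 0.7 kcal/mol of that: of the steps counted, eight of ten or more bear that out. With nothing added this step's barrier at B3LYP/def2-SVP lies 0.7 kcal/mol from the one at B3LYP-D3(BJ)/def2-SVP; the class's median brings it to 49.8 kcal/mol, which is 0.4 kcal/mol off: within the allowance. The 386 steps counted include this step.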